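`CS[c:8]1cc[c:1]([O:2][CH2:11][CH:9]=[CH2:10])[cH:6][cH:5]1`

Two bonds carry this step: C6-C10 forms and O2-C11 breaks. The starting material is `[CH2:10]=[CH:9][CH2:11][O:2][c:1]1cc[c:8](SC)[cH:5][cH:6]1`, an allyl ether of a benzene ring that carries a methylsulfanyl group at C8, across the ring from the oxygen-bearing C1. The product is `[CH2:11]=[CH:9][CH2:10][C@@H:6]1[CH:5]=[C:8](SC)C=C[C:1]1=[O:2]`, a cyclohexadienone with the allyl chain now on C6, the ring carbon next to C1. With labels the whole change is `CS[c:8]1cc[c:1]([O:2][CH2:11][CH:9]=[CH2:10])[cH:6][cH:5]1>>CS[C:8]1=[CH:5][C@@H:6]([CH2:10][CH:9]=[CH2:11])[C:1](=[O:2])C=C1`.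

The rest can be read from the drawings. C1-O2 rises to a double bond, giving the ketone. In the allyl chain C11-C9 rises to a double bond and C9-C10 drops to a single bond, so the chain arrives turned end for end: it left the oxygen through C11 and is attached to the ring through C10. C6 ends as a carbon with four single bonds, and the benzene ring is given up. At the saddle point the six atoms O2, C11, C9, C10, C6 and C1 form a ring, in a boat shape; C5 and C8 lie outside that ring.

The saddle point and the minima on both sides were optimised at B3LYP-D3(BJ)/def2-SVP, and the other levels are single points on those structures. How high is the barrier at the geometry's own level? What do the other two levels give for it? Before any energy, the convention: what follows is electronic energy at B3LYP-D3(BJ)/def2-SVP in the gas phase wherever nothing else is named, with each barrier counted from the reactant at its lowest located minimum.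

For this allyl shift, the barrier in electronic energy above the reactant at its lowest located minimum in the gas phase, always with the saddle point and the minima on both sides as optimised at B3LYP-D3(BJ)/def2-SVP, comes to 36.8 kcal/mol at B3LYP-D3(BJ)/def2-SVP, 38.9 kcal/mol at PBE0-D3(BJ)/def2-TZVP and 44.4 kcal/mol at ωB97M-V/def2-TZVP.

What does the step cost or return once the dienone is reached? At the geometry's own level the calculation finds a reaction energy in electronic energy between the separate, relaxed molecules of the two sides at B3LYP-D3(BJ)/def2-SVP in the gas phase that comes to 10.9 kcal/mol. Next stands a reaction energy in electronic energy between the separate, relaxed molecules of the two sides at PBE0-D3(BJ)/def2-TZVP//B3LYP-D3(BJ)/def2-SVP in the gas phase that comes to 10.1 kcal/mol. The third level yields a reaction energy in electronic energy between the separate, relaxed molecules of the two sides at ωB97M-V/def2-TZVP//B3LYP-D3(BJ)/def2-SVP in the gas phase that comes to 9.2 kcal/mol.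

Now the shifts in the barrier, in the same order of levels. To start, set against B3LYP-D3(BJ)/def2-SVP, PBE0-D3(BJ)/def2-TZVP//B3LYP-D3(BJ)/def2-SVP raises the barrier, counted from the reactant at its lowest located minimum, by 2.1 kcal/mol, both in electronic energy in the gas phase. Then, set against B3LYP-D3(BJ)/def2-SVP, ωB97M-V/def2-TZVP//B3LYP-D3(BJ)/def2-SVP raises the barrier, counted from the reactant at its lowest located minimum, by 7.5 kcal/mol, both in electronic energy in the gas phase.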